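How high is the barrier of this step, and can one saddle point really carry several numbers?

Begin with the drawing: `c1cc(/[N:6]=[CH:9]/[C:8]2=[C:2]([CH3:4])CCC2)ccn1>>c1cc([NH:6]/[CH:9]=[C:8]2/CCC[C:2]2=[CH2:4])ccn1`. C4 is a methyl carbon on C2, and C2 is double-bonded to C8. C8 carries C9, the imine carbon, and C9 is double-bonded to N6. N6 is bonded to a pyridine ring. The ring that holds the carbon-carbon double bond has five atoms. Reading across, H4-C4 breaks and H4-N6 forms. C4-C2 rises to a double bond, and C8-C9 rises to a double bond. C2-C8 drops to a single bond, and C9-N6 drops to a single bond.

As drawn, from left to right, this step is a [1,5] sigmatropic shift of hydrogen from a methyl group, cis to the imine carbon and facing the lone pair of nitrogen, to the nitrogen of a 1-azadiene, giving a dienamine.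

Now think as somebody with only the structures in hand. The forecaster reasoned that the hydrogen must bridge two ends of the chain that lie apart in the reactant. It expected nitrogen at the receiving end to lower the barrier somewhat. The forecaster thought that the pyridine ring should help the imine nitrogen accept the hydrogen. The forecaster judged that the ring should constrain the geometry, and that the methyl hydrogens would have to rotate to reach nitrogen. For the energy of the whole step, it expected the product to lie above the reactant. The forecaster reasoned that going from imine to enamine should cost energy, and that moving the ring double bond out of the ring should cost energy too. It assumed that conjugation of the amine with the pyridine ring would pay part of this back.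

Now for the numbers, and one convention comes ahead of them: unless the sentence names something else, read every energy as electronic energy at ωB97M-V/def2-TZVP on geometries from B3LYP-D3(BJ)/def2-SVP in the gas phase and every barrier as measured from the reactant at its lowest located minimum. For this saddle point the calculation gives a 29.5 kcal/mol barrier above the reactant at its lowest located minimum, in electronic energy at ωB97M-V/def2-TZVP//B3LYP-D3(BJ)/def2-SVP in the gas phase. The blind forecast of 33.0 kcal/mol for the barrier in electronic energy above the reactant at its lowest located minimum at ωB97M-V/def2-TZVP//B3LYP-D3(BJ)/def2-SVP in the gas phase was 3.5 kcal/mol too high.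

From where is that barrier counted? The path offers a second starting point, and from there the same saddle point carries a 29.4 kcal/mol barrier above the minimum at the reactant end of the path, in electronic energy at ωB97M-V/def2-TZVP//B3LYP-D3(BJ)/def2-SVP in the gas phase.

Next comes the level of theory: the barrier in electronic energy above the reactant at its lowest located minimum in the gas phase, always with the saddle point and the minima on both sides as optimised at B3LYP-D3(BJ)/def2-SVP, comes to 25.5 kcal/mol at B3LYP-D3(BJ)/def2-SVP, 29.3 kcal/mol at B3LYP-D3(BJ)/6-31G(d), 23.6 kcal/mol at PBE0-D3(BJ)/def2-SVP, 28.8 kcal/mol at ωB97X-D/def2-TZVP and 29.5 kcal/mol at ωB97M-V/def2-TZVP. Now take the level that supplied the geometries as the yardstick. With B3LYP-D3(BJ)/def2-SVP as the reference, B3LYP-D3(BJ)/6-31G(d)//B3LYP-D3(BJ)/def2-SVP gives a barrier, counted from the reactant at its lowest located minimum, that is 3.8 kcal/mol higher, in electronic energy in the gas phase. Next, with B3LYP-D3(BJ)/def2-SVP as the reference, PBE0-D3(BJ)/def2-SVP//B3LYP-D3(BJ)/def2-SVP gives a barrier, counted from the reactant at its lowest located minimum, that is 1.9 kcal/mol lower, in electronic energy in the gas phase. Then, with B3LYP-D3(BJ)/def2-SVP as the reference, ωB97X-D/def2-TZVP//B3LYP-D3(BJ)/def2-SVP gives a barrier, counted from the reactant at its lowest located minimum, that is 3.3 kcal/mol higher, in electronic energy in the gas phase.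

One more thing can be varied. Going from the gas phase to a conductor-like polarizable continuum model of acetonitrile at B3LYP-D3(BJ)/def2-SVP, in electronic energy, moves the barrier, counted from the reactant at its lowest located minimum, by 0.2 kcal/mol: the two values count as about the same; going from the gas phase to the SMD (solvation model based on density) continuum model of acetonitrile at B3LYP-D3(BJ)/def2-SVP, in electronic energy, moves the barrier, counted from the reactant at its lowest located minimum, by 0.1 kcal/mol: the two values count as about the same. Going from the gas phase to a conductor-like polarizable continuum model of toluene at B3LYP-D3(BJ)/def2-SVP, in electronic energy, moves the barrier, counted from the reactant at its lowest located minimum, by 0.1 kcal/mol: the two values count as about the same; going from the gas phase to the SMD (solvation model based on density) continuum model of toluene at B3LYP-D3(BJ)/def2-SVP, in electronic energy, moves the barrier, counted from the reactant at its lowest located minimum, by 0.0 kcal/mol: the two values count as about the same.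

That leaves the question of where the step leads. The path ends with a reaction energy of 2.6 kcal/mol between the minima at the two ends of the path, in electronic energy at ωB97M-V/def2-TZVP//B3LYP-D3(BJ)/def2-SVP in the gas phase. Beside it stands a reaction energy of 2.6 kcal/mol between the reactant and the product, each at its lowest located minimum, in electronic energy at ωB97M-V/def2-TZVP//B3LYP-D3(BJ)/def2-SVP in the gas phase. The geometry's own level gives a reaction energy of 1.3 kcal/mol between the minima at the two ends of the path, in electronic energy at B3LYP-D3(BJ)/def2-SVP in the gas phase. The blind forecast of 6.0 kcal/mol for the reaction energy in electronic energy between the reactant and the product, each at its lowest located minimum at ωB97M-V/def2-TZVP//B3LYP-D3(BJ)/def2-SVP in the gas phase was 3.4 kcal/mol too high.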